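`N[NH:7][O:1][CH:6]=O`

What did the forecaster make of the structures at first sight? The forecaster pictured a single four-centre event in which N7, H7, C6 and O1 would all be engaged at once.

What do the drawn structures themselves show? The reactant is `N[NH:7][O:1][CH:6]=O`. The products are `O=[CH2:6]` and `N[N:7]=[O:1]`. Between these pictures C6-H7 forms, N7-H7 breaks and C6-O1 breaks. N7-O1 rises to a double bond. The reacting atoms make a ring of four atoms at the transition state.

How high did the forecaster think the barrier would be? The forecaster reasoned that a four-membered ring would be costly, with pinched angles and no relief from a wider ring. It reasoned that the formyl carbon would accept the hydrogen only once its bond to the ester oxygen had weakened. The forecaster held that the amino group next to N7 would stabilise the developing nitroso unit, and that the ester oxygen would leave readily enough. The barrier was therefore expected to be high for an ordinary reaction but not extreme for a four-centre one.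

Where did the forecaster place the transition state? The forecaster assumed that hydrogen transfer and carbon-oxygen cleavage would be synchronous, and that the overall energy change would be small. The saddle point should then stand balanced between the two sides. The forming carbon-hydrogen bond was expected to be stretched beyond its final length. The breaking carbon-oxygen bond was expected to be a little over the middle of its breaking.

What does the geometry of the saddle point look like? The calculation gives lengths of 1.29 Å for C6-H7 and 1.50 Å for N7-H7 and 1.55 Å for C6-O1 at the transition state.

How far has each bond changed there? For what comes next, bond orders are Wiberg bond orders in the IAO basis and charges are IAO charges, at B3LYP-D3(BJ)/def2-SVP on the data set's geometries. The calculation gives C6-H7 with a bond order of 0.53 at the transition state and N7-H7 with a bond order of 0.32. The carbon-oxygen bond appears as C6-O1 with a bond order of 0.71, beside N7-O1 with a bond order of 1.02. On how far each has come: C6-H7 stands at 57% of its change in bond order, and N7-H7 stands at 63% of its change in bond order. For the third bond, C6-O1 stands at 39% of its change in bond order. On the pair that shares C6: C6-H7 is further along than C6-O1 at the transition state. Over all three, on average the three forming and breaking bonds stand at 53% of their change in bond order at the transition state, and the calculation gives a synchronicity of 0.87 at the transition state.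

How are the energies counted? In this text energies are given in electronic energy at B3LYP-D3/TZVP in the gas phase, unless something else is named, and a barrier is counted from the reactant as the data set optimised it on its own. The energies are the RGD1 data set's own, at B3LYP-D3/TZVP; the set assigned the saddle point to this reaction with a trained classifier and reports no path followed from it at a DFT level; bond orders and charges are ours, at B3LYP-D3(BJ)/def2-SVP on the data set's geometries.

How high is the barrier? The calculation gives a 70.2 kcal/mol barrier in electronic energy at B3LYP-D3/TZVP in the gas phase (above the reactant as the data set optimised it on its own).

What separates the two sides? The calculation gives a reaction energy of 21.3 kcal/mol in electronic energy at B3LYP-D3/TZVP in the gas phase (between the molecules of the two sides, each as the data set optimised it on its own). At this level, and counted this way, the overall energy change is larger than the forecaster assumed.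

And the way back? The calculation gives a reverse barrier of 48.9 kcal/mol in electronic energy at B3LYP-D3/TZVP in the gas phase (above the separate products, each as the data set optimised it on its own).

What became of the guesses? On the height: the blind forecast of 44.0 kcal/mol for the barrier in electronic energy at B3LYP-D3/TZVP in the gas phase (above the reactant as the data set optimised it on its own) came out 26.2 kcal/mol too low.

On the new bond to hydrogen: the blind forecast of 1.40 Å for C6-H7 at the transition state came out 0.11 Å too long, which counts as a hit.

On the bond between the formyl carbon and the ester oxygen: the forecast of 1.90 Å for C6-O1 came out 0.35 Å too long.

On the place of the saddle point: the blind forecast that the transition state would be central holds: this is a central transition state.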